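Question: which bonds of the bicyclic ester change when ethene leaves it, and how high is the barrier of that step?

The reactant `COC(=O)[C:8]1=[C:3](C(F)(F)F)[C@H:9]2[CH:7]=[CH:5][C@@H:10]1[CH2:2][CH2:1]2` carries a methyl ester group on C8 and a trifluoromethyl group on C3, and each of these two carbons is bonded to a reacting bridgehead: C8 to C10, C3 to C9. The products are the arene `COC(=O)[c:8]1[c:3](C(F)(F)F)[cH:9][cH:7][cH:5][cH:10]1` and ethene `[CH2:2]=[CH2:1]`.

As drawn, from left to right, this step is a retro-Diels-Alder loss of an alkene from a bicyclooctadiene to an arene.

The bridgeheads C9 and C10 each bear one hydrogen and are joined by three two-carbon bridges: C3 and C8 with their double bond, C7 and C5 with a second double bond whose carbons each bear one hydrogen, and the methylene pair C1 and C2. Any two of these bridges make up a six-membered ring. Two bonds break: C9-C1 and C10-C2. The methylene pair leaves as ethene, and C1-C2 rises to a double bond. No bond forms between carbons that are unbonded in the reactant. The ring of C8, C3, C9, C7, C5 and C10 becomes the arene ring. C9-C3, C9-C7, C8-C10 and C10-C5, single in the reactant, gain double-bond character. C3-C8 and C5-C7, double in the reactant, are drawn in the product as ring bonds of the arene. C9 and C10 each go from four bonded neighbours to three.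

All barriers rest on electronic energies from B3LYP-D3(BJ)/def2-SVP; nothing was optimised in a solvent model: the gas-phase geometries are kept, and the energy in such a model is computed on them as they are; as its zero a barrier has the reactant at its lowest located minimum. This step's barrier is 28.5 kcal/mol in the gas phase and 28.3 kcal/mol in a conductor-like polarizable continuum model of toluene: the change of medium shifts the barrier by -0.2 kcal/mol. With 158 steps of this class counted, the median shift of the barrier is -0.4 kcal/mol; eight of ten lie between -0.6 kcal/mol and -0.1 kcal/mol; this step belongs to those counted and lies within that span. As for a further step of this class, to get the barrier in the conductor-like model of toluene, take 0.4 kcal/mol off the one in the gas phase; the margin on that is 0.3 kcal/mol, the span's greatest distance from the median; the margin tells how well the one medium's barrier can stand in for the other's, nothing on the continuum model's accuracy; more than half of the median shift is margin here (0.3 kcal/mol of 0.4 kcal/mol): the direction carries to a further step, the size much less so. Carried out on this step, the rule gives 28.5 kcal/mol less 0.4 kcal/mol, that is 28.1 kcal/mol, beside 28.3 kcal/mol computed in the conductor-like model of toluene, and that leaves 0.2 kcal/mol, inside the margin; with nothing taken off the gap would be the same, 0.2 kcal/mol.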